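You asked what this step does to the chain on the metal, and the drawing itself is the place to begin: `[Pd:5](<-[P:3](C1CCCCC1)(C1CCCCC1)C1CCCCC1)([CH2:4][CH2:6]c1ccc(C(=O)Nc2sc(C)c(c2C(=O)N)C)o1)[Cl:2]>>[PdH:5]<-1(<-[P:3](C2CCCCC2)(C2CCCCC2)C2CCCCC2)(<-[CH2:4]=[CH:6]1c1ccc(C(=O)Nc2c(C(=O)N)c(c(s2)C)C)o1)[Cl:2]`. Walk it from the far end. A thiophene ring carries two methyl groups and a primary amide on neighbouring carbons. The next ring carbon, which is bonded to sulfur, holds the nitrogen of a second amide, and the carbonyl of that amide sits on a furan ring. Across the furan, on the other carbon beside the ring oxygen, sits C6. This carbon bears H6 and is bonded to C4, and C4 is bonded to Pd5, where our walk ends.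

As drawn, the step is a beta-hydride elimination at palladium. In the starting complex Pd5 holds tricyclohexylphosphine and chloride. The energies and geometries were computed with a neural network potential named OrbMol v2. By the drawing, Pd5-H6 forms, and C6-H6 breaks; C6 joins Pd5 as part of the bound alkene.

The drawing leaves some matters open. Does H6 touch the metal before it moves? Though it is not drawn, at the start H6 and C6 are already held by Pd5, an agostic contact. Which groups face each other across Pd5? At the start C4 stands across Pd5 from P3, at the end the former H6 from Cl2, and no rearranged form was computed.

Now follow the shape through the three points, beginning with the atom that travels. How far has H6 gone at the top? C6-H6 moves from 1.24 Å in the starting form to 1.62 Å at the top of the barrier; at the top of the barrier Pd5-H6 is 1.55 Å, in the final form 1.52 Å. Does C6 keep its hold on the metal along the way? Pd5-C6 is 2.29 Å in the starting form and 2.25 Å at the top of the barrier. What happens to the link between the two chain carbons as the alkene takes form? At the top of the barrier C4-C6 reads 1.41 Å; it is 1.48 Å in the starting form and 1.36 Å in the final form. And how do the remaining contacts on Pd5 respond? Pd5-C4 moves from 2.02 Å in the starting form to 2.13 Å at the top of the barrier and to 2.33 Å in the final form. Pd5-P3 reads 2.33 Å at the top of the barrier, against 2.40 Å in the starting form and 2.26 Å in the final form. In the starting form Pd5-Cl2 is 2.35 Å, at the top of the barrier 2.40 Å, in the final form 2.44 Å.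

That leaves the energies, and first the way they were obtained. OrbMol v2 was fitted to ωB97M-V/def2-TZVPD; a small network taught at this level on like steps corrected the electronic energies. With that in hand, we fix the reference. Gas-phase electronic energy is meant, measured from the first minimum, unless noted. The hydrogen transfer takes a climb of 2.1 kcal/mol in electronic energy to the saddle point. One initial conformer stands behind the barrier. The end lies 3.6 kcal/mol below the start in electronic energy. Thermal terms come from the uncorrected potential. On that footing this step has a barrier that comes to 1.5 kcal/mol in free energy (298 K, one atmosphere, low modes treated after Grimme), and the free energy of the step at 298 K comes to -3.9 kcal/mol.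

What belongs beside these figures when you read them? The electronic energies include no zero-point energy, while a hydrogen moves in this step. In one direction, forward or back, the barrier is near the error of the method.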